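`COC(=O)[c:1]1c(=O)o[cH:4][cH:8][cH:3]1.F[CH:9]=[CH2:6]`

Let me read the drawing. The ester group sits on C1, and the ring carbonyl carbon stands next to it. C4 carries one hydrogen and stands next to the ring oxygen. On the small partner, C9 carries the fluorine and C6 is the methylene end. I write the step out: `COC(=O)[c:1]1c(=O)o[cH:4][cH:8][cH:3]1.F[CH:9]=[CH2:6]>>COC(=O)[C@:1]12C(=O)O[C@H:4]([CH:8]=[CH:3]1)[C@@H:9](F)[CH2:6]2`. As drawn, from left to right, this step is a Diels-Alder reaction of a 2-pyrone with an alkene. Two bonds form, C1-C6 and C4-C9. In the ring, C3-C8 rises to a double bond, while C1-C3 and C8-C4 drop to single bonds. C6-C9 drops to a single bond.

Now to what the structures suggested beforehand. The forecaster reasoned that C6 would be the more nucleophilic carbon. The forecaster reasoned that fluorine on C9 could support a developing positive charge there. The forecaster concluded that C1-C6 should therefore change before C4-C9. The forecaster argued that the ring would have to give up conjugation and that the fluorinated alkene would be only weakly activated. The barrier should then stand above that of a strongly matched pair and below that of an unactivated alkene. The forecaster judged that the transition state should lie roughly midway, since the reaction would release energy yet pay a conjugation cost. The forecaster assumed that no intermediate would intervene, so the path should run in a single stage.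

I go to the calculation and fix my terms. Here, energies are given in electronic energy at B3LYP-D3(BJ)/def2-SVP in the gas phase and a barrier is counted from the complex of the two partners, unless something else is named. Also, bond orders are Wiberg bond orders in the IAO basis and charges are IAO charges.

The bonds to watch are C1-C6 and C4-C9. 26% of the way along the stretch of the path in which the bonds change, the electronic energy at B3LYP-D3(BJ)/def2-SVP in the gas phase lies 21.3 kcal/mol above the complex of the two partners; C1-C6 measures 2.42 Å (bond order 0.15), C4-C9 measures 2.37 Å (0.15).

Where does the transition state lie? The transition state lies at 47% of the stretch of the path in which the bonds change. The blind forecast that the transition state would be central holds: judged by how far the bond changes have come at the transition state, 40% on average (under 40% early, over 60% late), the transition state is central; the per cent of the stretch says where it lies on the way, which is another measure.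

How high is the pass? The calculation gives a barrier that comes to 28.4 kcal/mol above the complex of the two partners, in electronic energy at ωB97M-V/def2-TZVP//B3LYP-D3(BJ)/def2-SVP in the gas phase. On the path itself I find a barrier that comes to 26.6 kcal/mol above the complex of the two partners, in electronic energy at B3LYP-D3(BJ)/def2-SVP in the gas phase. The blind forecast of 21.0 kcal/mol for the barrier in electronic energy above the complex of the two partners at B3LYP-D3(BJ)/def2-SVP in the gas phase proved 5.6 kcal/mol too low.

Do C1-C6 and C4-C9 change together or one after the other? C4-C9 and C1-C6 are about equally far along at the transition state. C1-C6 has made half of its change by 55% of the stretch of the path in which the bonds change. C4-C9 has made half of its change by 52% of that stretch. The blind forecast that C1-C6 would change before C4-C9 along the path stays open: the calculation does not settle it.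

The forecast that the path would run in one stage holds: the path has a single stage.

I check C1-C6 and C4-C9 once more, at my last point. 98% of the way along the stretch of the path in which the bonds change, the electronic energy at B3LYP-D3(BJ)/def2-SVP in the gas phase lies 9.1 kcal/mol below the complex of the two partners; C1-C6 measures 1.75 Å (bond order 0.88), C4-C9 measures 1.60 Å (0.93). From the point at 98% of that stretch the energy has 9.3 kcal/mol yet to fall to the minimum at the product end of the path. The step as a whole has a reaction energy of -18.4 kcal/mol between the minima at the two ends of the path, in electronic energy at B3LYP-D3(BJ)/def2-SVP in the gas phase. B3LYP-D3(BJ)/def2-SVP puts this step's reaction energy too high: on the same geometries ωB97M-V/def2-TZVP gives -26.5 kcal/mol.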